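Which bonds change between the two sides of this step, and what sits at the reacting atoms?

Good question, and the drawing answers it, so let us take the groups straight from it: `CC(C)[S:7][O:6][CH2:5][C:3]#[C:8]CC#N>>CC(C)[S@:7](=[O:6])[C:8](CC#N)=[C:3]=[CH2:5]`.

As drawn, from left to right, this step is a [2,3]-sigmatropic rearrangement of a propargylic sulfenate to an allenyl sulfoxide.

Begin on the left. S7 carries an isopropyl group and is singly bonded to O6, and O6 is joined to the methylene carbon C5. C5 stands next to the alkyne carbon C3, and the triple bond runs from C3 to C8. The other substituent on C8 is a second methylene carbon, which ends in a cyano group.

Now look at the right. The product is an allene with C8 at one end, the terminal methylene C5 at the other and C3 between them. C8 bears the cyano-bearing methylene and S7, while S7 holds the isopropyl group and O6, with its configuration fixed in the drawing.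

With both sides in view, your first question has a direct answer. C8-S7 is the new bond on the product side, and C5-O6 is gone. C3-C5 and O6-S7 are each single in the reactant and double in the product. C8-C3 is triple in the reactant and double in the product. At the transition state, S7, O6, C5, C3 and C8 form a ring of five atoms.

Reaction energies are differences between the reactant and the product, each at its lowest located minimum; the energies are electronic, in the gas phase; one set of geometries, optimised at B3LYP-D3(BJ)/def2-SVP, serves both levels.

For this step the calculation gives a reaction energy of -4.3 kcal/mol at M06-2X/def2-TZVP and of -7.3 kcal/mol at ωB97M-V/def2-TZVP: the reaction energy shifts by -3.0 kcal/mol.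

For this class (138 counted steps), the shift has a median of -2.6 kcal/mol, eight of ten from -3.4 kcal/mol to -1.9 kcal/mol; not among those counted, this step lies inside that span.

For a further step in this class, take 2.6 kcal/mol off its reaction energy at M06-2X/def2-TZVP to estimate the one at ωB97M-V/def2-TZVP, usually to within 0.8 kcal/mol, as far as that span reaches from the median; the margin tells how well the one level can stand in for the other in this class, not how accurate either is.

For this step the rule yields -4.3 kcal/mol less 2.6 kcal/mol, that is -6.9 kcal/mol, against -7.3 kcal/mol at ωB97M-V/def2-TZVP, a gap of 0.4 kcal/mol, inside the margin; the rule aside, 3.0 kcal/mol separates the value at M06-2X/def2-TZVP from the value at ωB97M-V/def2-TZVP.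

How often such an estimate holds was counted on some computed cases of the class; for further cases it may hold less often.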